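In `O=C(C(F)(F)F)[C:8]#[N+:6][S-:2].CN(c1ccccc1)[C:5]#[N:3]>>CN(c1ccccc1)[c:5]1[s:2][n:6][c:8](C(=O)C(F)(F)F)[n:3]1`, the reacting carbon C8 carries a carbonyl group that in turn bears a trifluoromethyl group. C8 is triply bonded to N6, which holds the formal positive charge, and N6 is attached to S2, which holds the formal negative charge. In the other molecule, C5 belongs to a cyano group and is attached to an amine nitrogen bearing a methyl group and a phenyl ring, while N3 is the terminal atom of that cyano group. The step drawn here, read from left to right, is a 1,3-dipolar cycloaddition of a nitrile sulfide to a cyano group. Partner A is `O=C([C:8]#[N+:6][S-:2])C(F)(F)F`, which bears S2, N6 and C8, and partner B is `CN([C:5]#[N:3])c1ccccc1`, which bears N3 and C5. Two bonds form, C8-N3 and S2-C5, and the triple bonds C8-N6 and N3-C5 end up as ring bonds. The product contains a five-membered ring that holds both substituents.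

The charges are IAO charges and the bond orders are of Wiberg's kind, in the IAO basis, at B3LYP-D3(BJ)/def2-SVP. Do the two new bonds arise along a single path, and how far has each come at the saddle point? The path runs in one stage, and the saddle point has a single imaginary frequency of 341i cm-1. The optimised structure there shows lengths of 1.96 Å for C8-N3 and 2.97 Å for S2-C5 at the transition state, and the product end has a C8-N3 distance of 1.36 Å at the product end of the path and an S2-C5 distance of 1.78 Å. In terms of bond order, C8-N3 has made 29% of its change in bond order at the transition state, and S2-C5 has made 12% of its change in bond order. Along the path S2-C5 lags behind C8-N3, and the transition state is early.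

Which partner gives electrons at this point? Partner B has given up 0.15 e of charge at the transition state, and partner A has taken up 0.15 e of charge at the transition state. For the energies, what follows is free energy (low modes after Grimme, 1 M) at ωB97M-V/def2-TZVP on geometries from B3LYP-D3(BJ)/def2-SVP in the gas phase, with each barrier counted from the complex of the two partners, wherever nothing else is named. On the side of the frontier orbitals, the gap from the HOMO of partner A to the LUMO of partner B at B3LYP-D3(BJ)/def2-SVP, 6.6 eV, is larger than the gap from the HOMO of partner B to the LUMO of partner A at B3LYP-D3(BJ)/def2-SVP, 2.6 eV. What does it cost to bend each partner into its shape at the saddle point, and what does their contact return? In the calculation, the 15.9 kcal/mol of electronic energy to distort partner A, the 2.7 kcal/mol of electronic energy to distort partner B and the electronic interaction energy of -15.7 kcal/mol between them add up to the barrier of 2.9 kcal/mol in electronic energy above the separated molecules at B3LYP-D3(BJ)/def2-SVP in the gas phase. How high is the climb from the complex? The computed answer is a barrier of 16.4 kcal/mol above the complex of the two partners, in free energy (low modes after Grimme, 1 M) at ωB97M-V/def2-TZVP//B3LYP-D3(BJ)/def2-SVP in the gas phase. Where does the step end? The path closes with a reaction energy that comes to -55.6 kcal/mol between the minima at the two ends of the path, in free energy (low modes after Grimme, 1 M) at ωB97M-V/def2-TZVP//B3LYP-D3(BJ)/def2-SVP in the gas phase.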